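`CC(=O)[C:2]1=[CH:7][CH2:8]N(C)[CH2:9]1`

As drawn, an acetyl group sits on C2 and a methyl group sits on the ring nitrogen in this reaction: `CC(=O)[C:2]1=[CH:7][CH2:8]N(C)[CH2:9]1>>CC(=O)[c:2]1[cH:7][cH:8]n(C)[cH:9]1.[H][H]`.

As drawn, from left to right, this step is a loss of dihydrogen from a five-membered ring (a 1,4-elimination across the ring).

What is the starting molecule? It is a ring of five atoms: C2, C7, C8, the nitrogen and C9. The ring holds one double bond, between C2 and C7. The carbonyl carbon of the acetyl group is bonded directly to C2, at one end of that double bond, and C7 at the other end carries a hydrogen. C8 and C9 each carry two hydrogens, and each is bonded to the ring nitrogen. Of these hydrogens, H8 stands on C8 and H9 on C9.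

What comes out at the other end? Two molecules do: the pyrrole `CC(=O)[c:2]1[cH:7][cH:8]n(C)[cH:9]1` and dihydrogen, `[H][H]`. The pyrrole keeps its acetyl group on C2 and its methyl group on the nitrogen. C7, C8 and C9 each carry one hydrogen in this product.

Which bonds to hydrogen change? Two bonds break, H8-C8 and C9-H9. One bond forms, H8-H9, and it joins the two hydrogens that leave the ring as one molecule.

What happens to the ring carbons? C8-C7 rises to a double bond. C2-C9 rises to a double bond. C7-C2 drops to a single bond. The one double bond of the reactant, drawn in the middle of the carbon chain C8, C7, C2, C9, thus gives way to two double bonds at the ends of that chain.

What stands beside the two carbons that lose hydrogen? Both have the nitrogen with its methyl group as a neighbour. Their other neighbours differ: C9 is bonded to C2, the atom that bears the acetyl group, and C8 is bonded to C7, the atom that bears a hydrogen.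

At B3LYP-D3(BJ)/def2-SVP in the gas phase: electronic energies, counted from the minimum at the reactant end of the path; a bond's progress is the share made of its change in Wiberg bond order between the path's two ends.

44.8 kcal/mol up to the saddle point, +0.6 kcal/mol from end to end of the path.

The saddle point has H8-H9 at 1.12 Å (bond order 0.39), H8-C8 at 1.52 Å (bond order 0.47) and C9-H9 at 1.47 Å (bond order 0.49).

At the saddle point the three forming and breaking bonds have come 45% of their way on the mean; its class, 128 steps computed alike, has a median of 47%, with eight of ten from 45% to 55%: this step lies at the lower edge of that span, within a point of its end.

Halved at the median of their reaction energies, +10.1 kcal/mol, these steps show a median of 45% at the saddle points of the less uphill half and of 48% in the other half: in this class the bonds have come less far at the saddle points of the less uphill steps; this step is of the less uphill half.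

Its class beside two others computed alike, in the order of their median reaction energies; each gives that median and the median of how far the bonds have come at the saddle points: a loss of carbon dioxide from a dioxazolone to an isocyanate (the Lossen type), 65 steps: -46.0 kcal/mol, 45%; a four-electron ring opening of a 2H-oxete, 209 steps: -27.6 kcal/mol, 48%; this step's class, 128 steps: +10.1 kcal/mol, 47%.

In this step's class the bonds have come within 8 points of the class's median in eight of ten or more of the steps: so much to allow for on a next step of the class; less far the less uphill that next step is.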